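`CC(C)(c1c(F)c(F)c(F)c(F)c1F)[CH:9]=[O+:5][BH3-:1]`

The bonds to be made and broken, H1-C9 and B1-H1, stand in the labelled reaction `CC(C)(c1c(F)c(F)c(F)c(F)c1F)[CH:9]=[O+:5][BH3-:1]>>CC(C)(c1c(F)c(F)c(F)c(F)c1F)[CH2:9][O:5][BH2:1]`. The step drawn here, read from left to right, is a hydride shift from boron to carbon in the Lewis adduct of a borane and a carbonyl compound. In the reactant, `[BH3-:1][O+:5]=[CH:9]C(C)(C)c1c(F)c(F)c(F)c(F)c1F`, O5 is joined by a double bond to C9 and by a single bond to B1. O5 bears a formal positive charge and B1 a formal negative charge, and the molecule as a whole is neutral. B1 carries three hydrogens, H1 and two others, and O5 is its one further neighbour. C9 carries one hydrogen of its own, and its remaining bond leads to a carbon that bears two methyl groups and an aryl ring. That ring is a six-membered ring of carbon atoms with a fluorine atom on each of its five free positions. The product, `[BH2:1][O:5][CH2:9]C(C)(C)c1c(F)c(F)c(F)c(F)c1F`, is a neutral molecule with no formal charge on any atom. H1-C9 is the new bond: H1 passes from B1 to C9, and B1-H1 is lost. C9 now carries two hydrogens, the former H1 and the one it had in the reactant, and is a methylene carbon between O5 and the carbon with the two methyl groups. C9-O5 drops to a single bond, and O5 has two single bonds, one to C9 and one to B1. B1 has three neighbours in the product: two hydrogens and O5. Both levels are run on one set of geometries, from B3LYP-D3(BJ)/def2-SVP; all energies are electronic energies in the gas phase; each reaction energy is taken between the reactant and the product, each at its lowest located minimum. For this step the calculation gives a reaction energy of -38.1 kcal/mol at B3LYP-D3(BJ)/def2-SVP and of -37.2 kcal/mol at B3LYP-D3(BJ)/def2-TZVP, a shift of +0.9 kcal/mol. For this class (253 counted steps), the shift has a median of +1.1 kcal/mol, eight of ten from +0.3 kcal/mol to +1.5 kcal/mol; this step is among those counted and lies inside that span. Given a further step of the class, its reaction energy at B3LYP-D3(BJ)/def2-SVP plus 1.1 kcal/mol stands for the one at B3LYP-D3(BJ)/def2-TZVP; the margin is 0.8 kcal/mol, as far as that span reaches from the median; the margin is on the shift between the two levels alone, not on how accurate either level is. This step by the rule: -38.1 kcal/mol plus 1.1 kcal/mol comes to -37.0 kcal/mol; the calculation at B3LYP-D3(BJ)/def2-TZVP has -37.2 kcal/mol, a gap of 0.2 kcal/mol, inside the margin.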